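`C[Si](C)(C)O/[CH:9]=[CH:5]/[CH:3]=[CH2:6].N#C[C:4]#[CH:7]`

What does exchanging the ethyl group on C9 for a trimethylsiloxy group do to the barrier and the transition state of this ring closure between a diene and an alkyne?

The trimethylsiloxy member is drawn as `C[Si](C)(C)O/[CH:9]=[CH:5]/[CH:3]=[CH2:6].N#C[C:4]#[CH:7]>>C[Si](C)(C)O[C@@H:9]1[CH:5]=[CH:3][CH2:6][CH:7]=[C:4]1C#N`, and the ethyl member as `CC/[CH:9]=[CH:5]/[CH:3]=[CH2:6].N#C[C:4]#[CH:7]>>CC[C@@H:9]1[CH:5]=[CH:3][CH2:6][CH:7]=[C:4]1C#N`. The two differ in the group on C9 and in nothing else. That group sits directly on a reacting atom: C9 is a diene terminus that takes on a new bond to C4, and C4 carries the cyano group. At the other terminus, C6 is a bare methylene end, and it bonds to C7, which carries a hydrogen. Two bonds form, C6-C7 and C9-C4, and the reacting atoms form a ring of six atoms at the transition state.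

The forecaster reasoned that the oxygen lone pair of the trimethylsiloxy group would feed into the diene and raise its highest occupied orbital. It thought of the ethyl group as a weak donor. Against an alkyne carrying a cyano group, the oxygen donor should narrow the frontier gap and lower the barrier. The forecaster concluded that the trimethylsiloxy member would have the lower barrier, and it guessed a figure for the gap between the two members.

Unless something else is named, barriers are counted from the separated molecules and given in electronic energy, in the gas phase, at ωB97M-V/def2-TZVP//B3LYP-D3(BJ)/def2-SVP. The blind forecast that the trimethylsiloxy member would have the lower barrier holds: the barrier in electronic energy above the separated molecules at ωB97M-V/def2-TZVP//B3LYP-D3(BJ)/def2-SVP in the gas phase for the ethyl member, 18.4 kcal/mol, is higher than that for the trimethylsiloxy member, 15.2 kcal/mol. As to the size of the difference, the blind forecast of 4.0 kcal/mol for the gap by which the trimethylsiloxy member would lie below the other, both barriers taken in electronic energy above the separated molecules at ωB97M-V/def2-TZVP//B3LYP-D3(BJ)/def2-SVP in the gas phase, came out 0.8 kcal/mol too large, which counts as a hit. In the calculation, the barrier in electronic energy above the separated molecules at ωB97M-V/def2-TZVP//B3LYP-D3(BJ)/def2-SVP in the gas phase of the trimethylsiloxy member lies 3.2 kcal/mol below that of the ethyl member.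

Now the two transition states. The charges are IAO charges and the bond orders are of Wiberg's kind, in the IAO basis, at B3LYP-D3(BJ)/def2-SVP. The bond to ask about now is C9-C4, which closes at the atom bearing the varied group. At the transition state of the ethyl member, C9-C4 is less advanced than C6-C7, and C6-C7 is further along than C9-C4 at the transition state of the trimethylsiloxy member. Between the two new bonds, the synchronicity at the transition state of the ethyl member, 0.53, is larger than that at the transition state of the trimethylsiloxy member, 0.46. The transition state is early in both members.

The charges come next, starting on the substituted carbon. On that atom, the charge on C9 at the transition state of the ethyl member, -0.07 e, is more negative than that at the transition state of the trimethylsiloxy member, 0.14 e. Its partner across the new bond gives a further pair: the charge on C4 at the transition state of the ethyl member, -0.10 e, is more positive than that at the transition state of the trimethylsiloxy member, -0.13 e. At the methylene end of the diene, the charge on C6 at the transition state of the ethyl member, -0.25 e, is more positive than that at the transition state of the trimethylsiloxy member, -0.28 e. The two members are about the same in the mean share of their change in bond order that the two forming bonds have made and the charge on C7, all at the transition state.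

In the drawn product, C3-C5 rises to a double bond, while C6-C3 and C5-C9 drop to single bonds and C4-C7 drops from a triple to a double bond. For the whole step, the reaction energy in electronic energy between the separate, relaxed molecules of the two sides at ωB97M-V/def2-TZVP//B3LYP-D3(BJ)/def2-SVP in the gas phase for the trimethylsiloxy member, -64.6 kcal/mol, is higher than that for the ethyl member, -67.8 kcal/mol. For the same two members, the barrier in electronic energy above the separated molecules at B3LYP-D3(BJ)/def2-SVP in the gas phase for the trimethylsiloxy member, 5.9 kcal/mol, is lower than that for the ethyl member, 10.2 kcal/mol.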